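In `C[N+:5](C)([O-:2])[CH2:7][CH2:3]C#N` the nitrogen N5 bears a formal positive charge, two methyl groups, the negatively charged oxygen O2 and the methylene carbon C7. Next to C7 stands C3, which carries the cyano group and the hydrogen H3. The products are `CN(C)O` and `C=CC#N`.

Which bonds must change? H3-O2 forms and H3-C3 breaks. C7-N5 breaks, and C3-C7 rises to a double bond. The atoms O2, N5, C7, C3 and H3 make up a ring of five atoms at the saddle point. How high does this one saddle point lie, and how does the answer depend on the way of counting?

A convention comes before any energy: barriers are counted from the reactant at its lowest located minimum; unless something else is named they are given in electronic energy, in the gas phase, at ωB97M-V/def2-TZVP//B3LYP-D3(BJ)/def2-SVP. At this level the calculation gives a barrier of 16.5 kcal/mol.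

What does the vibrational ground state add? Zero-point energy is the vibrational energy that a molecule keeps even at absolute zero. By this calculation, going from electronic energy to electronic energy with zero-point energy lowers the barrier by 3.0 kcal/mol.

What comes with temperature? Enthalpy adds the thermal energy of translation, rotation and vibration, and the pressure-volume term. At this level, going from electronic energy to enthalpy lowers the barrier by 3.1 kcal/mol.

What does entropy do to the number? Free energy takes the entropy, multiplied by the temperature, away from the enthalpy. With all vibrations harmonic, going from electronic energy to free energy (harmonic, 1 atm) lowers the barrier by 3.0 kcal/mol.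

From where is the barrier counted? The reactant is a single molecule, and the path itself ends in a minimum on the reactant side. Counted from there, the calculation gives a barrier of 16.5 kcal/mol in electronic energy above the minimum at the reactant end of the path at ωB97M-V/def2-TZVP//B3LYP-D3(BJ)/def2-SVP in the gas phase.

What do other levels of theory give for the same geometry? According to these calculations, on this one geometry the barrier in electronic energy above the reactant at its lowest located minimum comes to 11.8 kcal/mol at B3LYP-D3(BJ)/def2-SVP, 14.9 kcal/mol at B3LYP-D3(BJ)/def2-TZVP, 13.7 kcal/mol at PBE0-D3(BJ)/def2-TZVP and 16.5 kcal/mol at ωB97M-V/def2-TZVP.

What does a surrounding medium do? In the first model, going from the gas phase to a conductor-like polarizable continuum model of toluene at B3LYP-D3(BJ)/def2-SVP moves the barrier by 0.3 kcal/mol, which counts as about the same. In the second, going from the gas phase to a conductor-like polarizable continuum model of acetonitrile at B3LYP-D3(BJ)/def2-SVP moves the barrier by 0.5 kcal/mol, which counts as about the same.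

Which treatment of soft vibrations and which standard state are meant? After Grimme, the entropy of each vibration is a blend of a harmonic oscillator's and a free rotor's, and the softer the vibration, the more of the rotor goes into it; zero-point energy and enthalpy stay harmonic. The standard state names the pressure or concentration to which the free energy refers. With both choices made, this level gives a barrier of 13.6 kcal/mol in free energy (low modes after Grimme, 1 M) above the reactant at its lowest located minimum at ωB97M-V/def2-TZVP//B3LYP-D3(BJ)/def2-SVP in the gas phase.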